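Start with the drawing: `[cH:6]1[cH:5][n:2][n:11][cH:4][n:9]1.CN(C)[CH:3]=[CH2:1]>>CN(C)[C@@H:3]1[C@@H:4]2[N:11]=[N:2][C@@H:5]([CH:6]=[N:9]2)[CH2:1]1`. The alkene carries a dimethylamino group on C3, and its other end, C1, is a methylene end. The six-membered ring holds three nitrogens. C4 carries one hydrogen and sits between two of them, N9 and N11. C5 also carries one hydrogen, with N2 on one side and C6 on the other. C4 and C5 stand opposite each other in the ring.

As drawn, from left to right, this step is a Diels-Alder reaction of an azine with an alkene.

C4-C3 and C5-C1 are the new bonds, so the carbon with the amino group ends up on the carbon between two nitrogens, and the methylene end ends up on the carbon next to N2 and C6. Three two-atom bridges then join C4 and C5: N2 and N11, C6 and N9, C1 and C3. C1-C3 drops to a single bond. N2-N11 rises to a double bond. C6-N9 rises to a double bond. C5-N2, C6-C5, N11-C4 and C4-N9 each drop to a single bond.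

What does it cost to reach the saddle point between these structures? What does the whole step pay back? And how far does each figure shift when the level used for the energy changes?

The saddle point and the minima on both sides were optimised at B3LYP-D3(BJ)/def2-SVP, and each other level here is a single point on those geometries. Unless something else is named, an energy here is an electronic energy at B3LYP-D3(BJ)/def2-SVP in the gas phase, and a barrier is counted from the separated molecules. For the climb, the calculation gives a barrier of 12.4 kcal/mol in electronic energy above the separated molecules at B3LYP-D3(BJ)/def2-SVP in the gas phase. Product against starting materials, the balance is a -9.0 kcal/mol reaction energy in electronic energy between the separate, relaxed molecules of the two sides at B3LYP-D3(BJ)/def2-SVP in the gas phase.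

Now take M06-2X/6-31G(d) on the same structures. Here the climb comes out as a barrier of 14.1 kcal/mol in electronic energy above the separated molecules at M06-2X/6-31G(d)//B3LYP-D3(BJ)/def2-SVP in the gas phase. The balance of the step is a -16.7 kcal/mol reaction energy in electronic energy between the separate, relaxed molecules of the two sides at M06-2X/6-31G(d)//B3LYP-D3(BJ)/def2-SVP in the gas phase. Going from B3LYP-D3(BJ)/def2-SVP to M06-2X/6-31G(d)//B3LYP-D3(BJ)/def2-SVP, in electronic energy in the gas phase, raises the barrier, counted from the separated molecules, by 1.7 kcal/mol.

The last level to try uses the same structures again. The climb now stands at a barrier of 19.1 kcal/mol in electronic energy above the separated molecules at ωB97M-V/def2-TZVP//B3LYP-D3(BJ)/def2-SVP in the gas phase. For product against starting materials, the calculation has a -12.8 kcal/mol reaction energy in electronic energy between the separate, relaxed molecules of the two sides at ωB97M-V/def2-TZVP//B3LYP-D3(BJ)/def2-SVP in the gas phase. Going from B3LYP-D3(BJ)/def2-SVP to ωB97M-V/def2-TZVP//B3LYP-D3(BJ)/def2-SVP, in electronic energy in the gas phase, raises the barrier, counted from the separated molecules, by 6.7 kcal/mol.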